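In the reaction `CO[C:7]1=[CH:2][CH:1]=[CH:3]CC1.COC(=O)[C:8]#[C:4]C(F)(F)F>>COC(=O)[C:8]1=[C:4](C(F)(F)F)[C@@H:3]2CC[C@@:7]1(OC)[CH:2]=[CH:1]2`, a methoxy group sits on C7, at one end of the diene in the six-membered ring, and the other end, C3, carries one hydrogen. Two methylene groups close that ring between C3 and C7. The alkyne carbons C8 and C4 bear an ester group and a trifluoromethyl group, respectively. Two new bonds form, C7-C8 and C3-C4. C2-C1 rises to a double bond, while C7-C2 and C1-C3 drop to single bonds and the C8-C4 triple bond drops to a double bond.

As drawn, from left to right, this step is a Diels-Alder reaction with an alkyne as the dienophile.

Turning an acyl group about its bond to the alkyne carbon can give more than one saddle point, and only one of them is given here, so its barrier is not shown to be the lowest; in a check of twelve reactions of ester and ketone alkynes (b3lyp-d3bj with def2-svp, three starts each, one group turned) two or three were found, the next about as high as the lowest on ten.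

One would expect the methoxy group on C7 to push electron density through the diene and to make C3 the most nucleophilic carbon. The forecaster reasoned that the ester and the trifluoromethyl group should leave the triple bond very electron poor. It reasoned that C4 should be the most electrophilic carbon. The pairing of C3 with C4 and of C7 with C8 would then be the electronically favoured one. The ring should hold the diene in its reactive planar shape and should spare it the usual conformational penalty. The forecaster judged that this strong match would be offset by the pyramidalization needed at the ends of a six-membered ring. It also expected a cost at the tetrasubstituted C7. For the overall energy, the forecaster reasoned that two pi bonds would be exchanged for two new single bonds. It thought that the bridged product would pay only a modest price for its ring. The forecaster concluded that the step should be strongly downhill.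

For the energies, what follows is electronic energy at ωB97M-V/def2-TZVP on geometries from B3LYP-D3(BJ)/def2-SVP in the gas phase, with each barrier counted from the separated molecules, wherever nothing else is named.

The calculation finds a barrier of 7.8 kcal/mol at ωB97M-V/def2-TZVP//B3LYP-D3(BJ)/def2-SVP in the gas phase, in electronic energy, above the separated molecules for this step.

The blind forecast of 17.0 kcal/mol for the barrier in electronic energy above the separated molecules at ωB97M-V/def2-TZVP//B3LYP-D3(BJ)/def2-SVP in the gas phase was 9.2 kcal/mol too high.

The same saddle point can be quoted in other kinds of energy. Zero-point energy comes next, with a barrier of 9.1 kcal/mol at ωB97M-V/def2-TZVP//B3LYP-D3(BJ)/def2-SVP in the gas phase, in electronic energy with zero-point energy, above the separated molecules. Enthalpy follows at a barrier of 8.6 kcal/mol at ωB97M-V/def2-TZVP//B3LYP-D3(BJ)/def2-SVP in the gas phase, in enthalpy, above the separated molecules. Free energy brings a barrier of 24.7 kcal/mol at ωB97M-V/def2-TZVP//B3LYP-D3(BJ)/def2-SVP in the gas phase, in free energy (harmonic, 1 atm), above the separated molecules.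

The treatment of low modes after Grimme gives each vibration an entropy between that of a harmonic oscillator and that of a free rotor, closer to the rotor the softer the vibration, while zero-point energy and enthalpy stay harmonic. With that treatment the saddle point shows a barrier of 24.5 kcal/mol at ωB97M-V/def2-TZVP//B3LYP-D3(BJ)/def2-SVP in the gas phase, in free energy (low modes after Grimme, 1 atm), above the separated molecules. A change of standard state gives a barrier of 22.8 kcal/mol at ωB97M-V/def2-TZVP//B3LYP-D3(BJ)/def2-SVP in the gas phase, in free energy (harmonic, 1 M), above the separated molecules. The same change with the treatment of low modes gives a barrier of 22.6 kcal/mol at ωB97M-V/def2-TZVP//B3LYP-D3(BJ)/def2-SVP in the gas phase, in free energy (low modes after Grimme, 1 M), above the separated molecules.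

The separated molecules are one starting point of the count, and the complex of the two partners is a second. That second zero carries a barrier of 15.8 kcal/mol at ωB97M-V/def2-TZVP//B3LYP-D3(BJ)/def2-SVP in the gas phase, in electronic energy, above the complex of the two partners. In free energy the same zero carries a barrier of 17.4 kcal/mol at ωB97M-V/def2-TZVP//B3LYP-D3(BJ)/def2-SVP in the gas phase, in free energy (low modes after Grimme, 1 M), above the complex of the two partners.

What remains is where the step leads. The step has a reaction energy of -56.1 kcal/mol at ωB97M-V/def2-TZVP//B3LYP-D3(BJ)/def2-SVP in the gas phase, in electronic energy, between the separate, relaxed molecules of the two sides.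

The blind forecast of -48.0 kcal/mol for the reaction energy in electronic energy between the separate, relaxed molecules of the two sides at ωB97M-V/def2-TZVP//B3LYP-D3(BJ)/def2-SVP in the gas phase was 8.1 kcal/mol too high.

The path has a reaction energy of -48.1 kcal/mol at ωB97M-V/def2-TZVP//B3LYP-D3(BJ)/def2-SVP in the gas phase, in electronic energy, between the minima at the two ends of the path. The same path has a reaction energy of -42.8 kcal/mol at B3LYP-D3(BJ)/def2-SVP in the gas phase, in electronic energy, between the minima at the two ends of the path.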